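The drawing: `COc1c[c:3]([cH:8][cH:9]c1-c1cnco1)NC/C=C/c1ccccc1.[CH3:5]>>c1c(C2=[CH:9][C@@H:8]([C:3](C=C2OC)NC/C=C/c2ccccc2)[CH3:5])ocn1`.

The forecaster reasoned that the ring would trade its aromatic character for a new carbon-carbon sigma bond at C8. The drawing shows an addition of a small carbon radical to a carbon of a six-membered aromatic ring. On the left stand the substrate and the methyl radical; on the right stands a single radical that carries the new methyl group on C8. In the product as drawn, C8 bears both its hydrogen and that methyl group, and the unpaired electron is written on C3. The ring bonds C3-C8 and C8-C9 drop to single bonds in that drawing.

The forecaster assumed that addition to a plain benzene ring would serve as the yardstick for the barrier. The forecaster pictured the amino and methoxy groups on spin-carrying positions of the adduct, and it reasoned that their lone pairs would stabilise the radical. The forecaster expected an early transition state, so only part of that help should appear at the transition state. Little polar assistance to a methyl radical was expected from such an electron-rich ring. The barrier should therefore come out slightly below the benzene value. With an early transition state, the forming C8-C5 bond should remain long at the saddle point.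

Now the calculation. For everything below, numbers mean gas-phase electronic energy, counted from the isolated molecules. OrbMol v2 (a neural network potential) yielded the energies and coordinates.

Methyl addition at C8 comes with an 8.2 kcal/mol barrier. The blind forecast of 7.5 kcal/mol for the barrier proved 0.7 kcal/mol too low. The energy balance of the step is a reaction energy of -16.0 kcal/mol between the separate, relaxed molecules of the two sides. The path was followed from a single initial conformer.

Now the geometry around C8. This atom stands in two ring bonds and gains a third bond to carbon, so three distances describe the change. On the side of the amino group the ring shows a C3-C8 separation of 1.40 Å at the reactant end of the path, a C3-C8 distance of 1.42 Å in the transition structure and a C3-C8 distance of 1.50 Å at the path's end. The opposite ring bond at C8 gives C8-C9 measuring 1.38 Å at the start of the path, a C8-C9 distance of 1.40 Å at the transition state and a C8-C9 distance of 1.50 Å in the path's last minimum. The bond to the methyl carbon has C8-C5 of length 1.55 Å at the path's end. At the transition state the computed structure shows C8-C5 of length 2.18 Å in the transition state. The forecast of 2.30 Å for C8-C5 lay 0.12 Å too long. The potential imitates ωB97M-V with def2-TZVPD. The energy of the separated reactants was raised by four tenths of a kcal/mol, to agree with DFT on steps of this kind.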